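`CC(=O)[C:6]#[N+:3][O-:8].CO[C@H](C)[CH:9]=[O:4]`

The bonds to be made are C6-O4 and O8-C9, in the reaction as drawn: `CC(=O)[C:6]#[N+:3][O-:8].CO[C@H](C)[CH:9]=[O:4]>>CO[C@H](C)[C@H:9]1[O:8][N:3]=[C:6](C(C)=O)[O:4]1`. The step drawn here, read from left to right, is a 1,3-dipolar cycloaddition of a nitrile oxide to a carbonyl group. In the nitrile oxide, C6 is the carbon of the triple bond to N3, and it carries an acetyl group; N3 bears a formal plus charge, and O8, bonded to N3, a formal minus charge. The partner is an aldehyde: O4 is double-bonded to C9, and C9 carries one hydrogen and a carbon that bears a methoxy group, a methyl group and a hydrogen, with its configuration drawn. C6-N3 is drawn as a double bond in the product, and O4-C9 drops to a single bond. The product is a neutral five-membered ring of C9, O8, N3, C6 and O4, with both formal charges gone. C9 now bears two ring oxygens and is drawn with a defined configuration. The structures are the gas-phase ones throughout, and a solvent model is laid on them in single-point calculations; all barriers rest on electronic energies from B3LYP-D3(BJ)/def2-SVP; the zero of every barrier is the separated molecules. For this step the calculation gives a barrier of 8.6 kcal/mol in the gas phase and of 12.1 kcal/mol in a conductor-like polarizable continuum model of acetonitrile, and the shift is +3.5 kcal/mol. Taking the 72 counted steps of the class together, the median of the shifts is +2.8 kcal/mol, and +2.3 kcal/mol to +3.5 kcal/mol is the span of eight in ten; this step belongs to those counted and lies at the upper edge of that span. If a further step of this class is in question, the class's rule gives that step's barrier in the conductor-like model of acetonitrile as the one in the gas phase plus 2.8 kcal/mol; the margin that goes with the estimate is 0.7 kcal/mol, the farthest that the span runs from its median; that margin is on the change of medium alone. Worked through for this step, 8.6 kcal/mol plus 2.8 kcal/mol equals 11.4 kcal/mol; the barrier computed in the conductor-like model of acetonitrile is 12.1 kcal/mol; the gap, 0.7 kcal/mol, lies inside the margin; the barrier in the gas phase, left as it is, lies 3.5 kcal/mol from the value computed in the conductor-like model of acetonitrile.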